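A: The bonds to make and break stand in `C(c1ccccc1)#Cc1c[n:6]c2n(C)cnc2c1.[CH2:1]([Br:2])c1ccc(cc1)F>>Fc1ccc([CH2:1][n+:6]2c3c(cc(c2)C#Cc2ccccc2)ncn3C)cc1.[Br-:2]`: N6-C1 forms and C1-Br2 breaks.

B: And the class of the step?

A: The change drawn is a displacement of halide from an alkyl halide by a pyridine-type ring nitrogen.

B: In the reactants N6 is a ring nitrogen with two ring neighbours and C1 holds Br2. In the products N6 carries C1 and a formal positive charge, and Br2 is a bromide anion. Between them lies one saddle point. How high is it? Does that height change with the kind of energy? And what happens to it when the zero of the count moves?

A: Fix the terms: barriers start from the separated molecules, in gas-phase electronic energy, if nothing else is said. The coordinates and energies rest on the neural network potential OrbMol v2. The computation yields a barrier of 26.3 kcal/mol in electronic energy above the isolated molecules. One initial conformer stands behind the barrier.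

B: That is the bare electronic energy. What is the treatment of low modes in your free energy?

A: In the treatment after Grimme, each vibration's entropy lies between that of a harmonic oscillator and that of a free rotor, the softer vibrations standing closer to the rotor, while zero-point energy and enthalpy stay harmonic.

B: And what does the saddle point do under that treatment?

A: Free energy (Grimme's treatment of low modes, 298 K, 1 atm) instead of electronic energy lifts the barrier counted from the isolated molecules by 15.0 kcal/mol. The saddle point then stands at a barrier of 41.3 kcal/mol in free energy above the separated molecules.

B: Now the zero. The substrate and the fluorobenzyl bromide are two partners, and they can also be taken as the pair they form. What does that choice do?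

A: Counting from the complex of the two partners instead of the isolated molecules puts 6.2 kcal/mol on the electronic barrier. The figure there is a barrier of 32.5 kcal/mol in electronic energy above the complex of the two partners.

B: And in free energy?

A: From that zero the computation gives a barrier of 34.3 kcal/mol in free energy above the two partners' complex. The potential was fitted to ωB97M-V in def2-TZVPD.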